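`O=[C:5]=[CH:1]Cl.C1CC1[CH:7]=[O:6]`

C1-C7 forms and C5-O6 forms, while C1-C5 drops to a single bond and C7-O6 drops to a single bond. These changes turn the ketene `O=[C:5]=[CH:1]Cl` and the aldehyde `C1CC1[CH:7]=[O:6]` into `O=[C:5]1[C@@H:1](Cl)[C@H:7](C2CC2)[O:6]1`, a four-membered ring of C5, C1, C7 and O6. C1 carries the chlorine, and C7 carries the cyclopropyl ring.

Where was the saddle point of this step located? It was optimised at B3LYP-D3(BJ)/def2-SVP, and so were the minima on both sides. Every other level in this account is a single point on those geometries. Two questions are open: what barrier does each level give for this saddle point, and how far does each value lie from the value at the geometry's own level?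

Start with the home of these structures. The level is B3LYP-D3(BJ)/def2-SVP in the gas phase and the energies are given in electronic energy, unless something else is named; a barrier is counted from the separated molecules. On that footing, the step has a barrier in electronic energy above the separated molecules at B3LYP-D3(BJ)/def2-SVP in the gas phase that comes to 11.5 kcal/mol.

What do the single points give for the same saddle point? The calculation finds a barrier in electronic energy above the separated molecules at B3LYP/6-31G(d)//B3LYP-D3(BJ)/def2-SVP in the gas phase that comes to 14.3 kcal/mol. The next two levels share a functional and differ in basis set. The first of this pair yields a barrier in electronic energy above the separated molecules at M06-2X/6-311+G(d,p)//B3LYP-D3(BJ)/def2-SVP in the gas phase that comes to 16.2 kcal/mol. Its partner yields a barrier in electronic energy above the separated molecules at M06-2X/def2-TZVP//B3LYP-D3(BJ)/def2-SVP in the gas phase that comes to 16.4 kcal/mol. The remaining level yields a barrier in electronic energy above the separated molecules at ωB97X-D/6-311+G(d,p)//B3LYP-D3(BJ)/def2-SVP in the gas phase that comes to 16.3 kcal/mol.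

What about the whole step, from the two starting molecules to the lactone ring? The geometry's own level assigns it a -34.7 kcal/mol reaction energy in electronic energy between the separate, relaxed molecules of the two sides at B3LYP-D3(BJ)/def2-SVP in the gas phase. The levels in the same order then give a -30.9 kcal/mol reaction energy in electronic energy between the separate, relaxed molecules of the two sides at B3LYP/6-31G(d)//B3LYP-D3(BJ)/def2-SVP in the gas phase. Next stands a -35.3 kcal/mol reaction energy in electronic energy between the separate, relaxed molecules of the two sides at M06-2X/6-311+G(d,p)//B3LYP-D3(BJ)/def2-SVP in the gas phase. The partner level has a -34.1 kcal/mol reaction energy in electronic energy between the separate, relaxed molecules of the two sides at M06-2X/def2-TZVP//B3LYP-D3(BJ)/def2-SVP in the gas phase. The series closes with a -35.8 kcal/mol reaction energy in electronic energy between the separate, relaxed molecules of the two sides at ωB97X-D/6-311+G(d,p)//B3LYP-D3(BJ)/def2-SVP in the gas phase.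

That leaves the second question, taken in the same order of levels. For the first single point, in electronic energy in the gas phase, the change from B3LYP-D3(BJ)/def2-SVP to B3LYP/6-31G(d)//B3LYP-D3(BJ)/def2-SVP raises the barrier, counted from the separated molecules, by 2.8 kcal/mol. For the first level of the pair, in electronic energy in the gas phase, the change from B3LYP-D3(BJ)/def2-SVP to M06-2X/6-311+G(d,p)//B3LYP-D3(BJ)/def2-SVP raises the barrier, counted from the separated molecules, by 4.8 kcal/mol. For its partner, in electronic energy in the gas phase, the change from B3LYP-D3(BJ)/def2-SVP to M06-2X/def2-TZVP//B3LYP-D3(BJ)/def2-SVP raises the barrier, counted from the separated molecules, by 4.9 kcal/mol. And for the remaining level, in electronic energy in the gas phase, the change from B3LYP-D3(BJ)/def2-SVP to ωB97X-D/6-311+G(d,p)//B3LYP-D3(BJ)/def2-SVP raises the barrier, counted from the separated molecules, by 4.8 kcal/mol.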